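Start at the reactant end of the path, with the two partners exactly as drawn: `O=C1CC[N+:5](=[CH2:1])[N-:9]1.Fc1ccccc1[C:7]#[CH:2]>>O=C1CC[N:5]2[CH2:1][C:7](c3ccccc3F)=[CH:2][N:9]12`. As drawn, from left to right, this step is a 1,3-dipolar cycloaddition of an azomethine imine to an alkyne.

Trust nothing yet but the drawing, and read it atom by atom. In `O=C1CC[N+:5](=[CH2:1])[N-:9]1` the five-membered ring holds a carbonyl carbon, two methylene carbons and two nitrogens. N5 carries the formal positive charge and a double bond to the exocyclic methylene carbon C1; N9, its ring neighbour, carries the formal negative charge and is bonded to the carbonyl carbon. In `Fc1ccccc1[C:7]#[CH:2]` the triple bond C7-C2 has a hydrogen on C2, and C7 bears a benzene ring with fluorine on the ring position next to C7.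

Compare the right-hand side. C1-C7 forms and N9-C2 forms: those are the two new bonds, and each joins one partner to the other. C1-N5 drops to a single bond, as the drawing shows. C7-C2, triple on the left, stands double on the right, and C7 keeps its aryl ring. The product as drawn has two five-membered rings sharing one nitrogen-nitrogen bond.

A sceptic wants the yardsticks named before any number. The bond orders are of Wiberg's kind, in the IAO basis. Unless the sentence names something else, read every energy as electronic energy at B3LYP-D3(BJ)/def2-SVP in the gas phase and every barrier as measured from the complex of the two partners.

Now the atoms that are to meet. How far apart are C1 and C7, and N9 and C2, partway up the climb? At 25% of the stretch of the path in which the bonds change, the electronic energy at B3LYP-D3(BJ)/def2-SVP in the gas phase is 11.5 kcal/mol above the complex of the two partners, with C1-C7 at 2.46 Å (bond order 0.15), N9-C2 at 2.27 Å (0.18).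

Where does the transition state lie? 39% of the stretch of the path in which the bonds change lies before the transition state. What do C1-C7 and N9-C2 show at that place? At 39% of the stretch of the path in which the bonds change, the electronic energy at B3LYP-D3(BJ)/def2-SVP in the gas phase is 13.6 kcal/mol above the complex of the two partners, with C1-C7 at 2.27 Å (bond order 0.30), N9-C2 at 2.12 Å (0.33).

What does the climb cost, then, at each of the two levels? The climb comes out as a 13.6 kcal/mol barrier at B3LYP-D3(BJ)/def2-SVP in the gas phase, in electronic energy, above the complex of the two partners. Beside it stands a 15.7 kcal/mol barrier at ωB97M-V/def2-TZVP//B3LYP-D3(BJ)/def2-SVP in the gas phase, in electronic energy, above the complex of the two partners.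

How is the transition state to be graded, early or late? Early or late is judged here by the bond orders: on average the two forming bonds have come 30% of their way at the transition state (early under 40%, late over 60%), which makes it early; the place on the way, in per cent of the stretch, is a second measure.

The descent deserves the same scrutiny. What do C1-C7 and N9-C2 show there? At 50% of the stretch of the path in which the bonds change, the electronic energy at B3LYP-D3(BJ)/def2-SVP in the gas phase is 11.5 kcal/mol above the complex of the two partners, with C1-C7 at 2.11 Å (bond order 0.47), N9-C2 at 2.01 Å (0.48).

A caution: the point at 50% of that stretch is not the path's end: its energy stands 64.5 kcal/mol above the minimum at the product end of the path. For the step as drawn, the calculation gives a reaction energy of -53.0 kcal/mol at B3LYP-D3(BJ)/def2-SVP in the gas phase, in electronic energy, between the minima at the two ends of the path.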